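`CC(=O)OCc1ccc([N:4]2[CH2:1][C:3]2(C#N)C#N)cc1`

Two cyano groups sit on C3, two hydrogens on C1, and a benzene ring on N4, in the reaction drawn as `CC(=O)OCc1ccc([N:4]2[CH2:1][C:3]2(C#N)C#N)cc1>>CC(=O)OCc1ccc([N+:4](=[CH2:1])[C-:3](C#N)C#N)cc1`. The step drawn here, read from left to right, is a ring opening of an aziridine to an azomethine ylide. The reactant, `CC(=O)OCc1ccc([N:4]2[CH2:1][C:3]2(C#N)C#N)cc1`, holds a three-membered ring of one nitrogen and two carbons. Within that ring, N4 is bonded to C1 and to C3, and C1 is bonded to C3. C3 is a quaternary carbon: its four bonds go to N4, to C1 and to the carbons of the two cyano groups. C1 is a methylene carbon. N4 carries no hydrogen, and its third bond goes to the benzene ring. That ring is disubstituted: para to N4 stands a methylene group linked through oxygen to an acetyl group, which makes an acetate ester. None of the atoms of this ester group bears a label, and the ester, the benzene ring and the cyano groups are drawn alike on both sides of the arrow. Between the labelled atoms, one sigma bond breaks: C3-C1 breaks, and the ring opens. N4-C1 rises to a double bond. N4 stays bonded to C3 through a bond drawn single on both sides. In the product, `CC(=O)OCc1ccc([N+:4](=[CH2:1])[C-:3](C#N)C#N)cc1`, N4 bears a formal positive charge and a double bond to the methylene end C1, while C3 bears a formal negative charge and keeps its two cyano groups. Reactant and product are both neutral overall.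

Counted from the reactant at its lowest located minimum: electronic energies, gas phase, geometries from B3LYP-D3(BJ)/def2-SVP throughout. +0.6 kcal/mol: by so much this step's barrier moves from B3LYP-D3(BJ)/def2-SVP, 24.4 kcal/mol, to B3LYP-D3(BJ)/def2-TZVP, 25.0 kcal/mol. In its class, 57 steps computed alike, the same change comes to +0.6 kcal/mol in the median and to between 0.0 kcal/mol and +0.6 kcal/mol in eight of ten: this step lies at the upper edge of that span. Add the class's median to a barrier at B3LYP-D3(BJ)/def2-SVP: in eight of ten or more of these steps the sum lay within 0.6 kcal/mol of the barrier at B3LYP-D3(BJ)/def2-TZVP; on a next step of the class allow for as much. Held against this step: the sum, 25.0 kcal/mol, lies 0.0 kcal/mol from the barrier at B3LYP-D3(BJ)/def2-TZVP, 25.0 kcal/mol: inside the allowance. B3LYP-D3(BJ)/def2-TZVP puts this step's barrier too low: on the same geometries ωB97M-V/def2-TZVP gives 32.5 kcal/mol.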